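The bonds to be made and broken can be read off the reaction as drawn, `CC(C)/[CH:4]=[S+:6]/[O-:3].C[C:1]#[CH:8]>>CC(C)[C@H:4]1[S:6][O:3][C:1](C)=[CH:8]1`. Two bonds form: C4-C8 and O3-C1. None of the drawn bonds breaks outright; C4-S6 drops to a single bond, and the triple bond C8-C1 becomes a double bond. In `CC(C)/[CH:4]=[S+:6]/[O-:3]`, C4 carries an isopropyl group and one hydrogen and is doubly bonded to S6, which bears a formal positive charge. O3, attached to S6, bears a formal negative charge. In `C[C:1]#[CH:8]`, C1 carries the methyl group and C8 the terminal hydrogen. The drawn product `CC(C)[C@H:4]1[S:6][O:3][C:1](C)=[CH:8]1` has a ring of five atoms, running C4, S6, O3, C1, C8, with the methyl group on C1 and the isopropyl group on C4. As drawn, from left to right, this step is a 1,3-dipolar cycloaddition of a sulfine (a thiocarbonyl oxide) to an alkyne.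

At the saddle point the reacting atoms form a ring of five atoms. This saddle point and the minima on both sides were optimised at B3LYP-D3(BJ)/def2-SVP in the gas phase; each other level named below is a single point on those geometries. What does each change of level do to the barrier? How high is the barrier at each level, and what reaction energy stands beside it? Throughout, energies are given in electronic energy at B3LYP-D3(BJ)/def2-SVP in the gas phase, unless something else is named, and a barrier is counted from the separated molecules.

The shifts come in order of functional and basis set. With a change of basis set alone, set against B3LYP-D3(BJ)/def2-SVP, B3LYP-D3(BJ)/def2-TZVP//B3LYP-D3(BJ)/def2-SVP raises the barrier, counted from the separated molecules, by 7.6 kcal/mol, both in electronic energy in the gas phase. With a change of functional alone, on the original basis set, set against B3LYP-D3(BJ)/def2-SVP, ωB97X-D/def2-SVP//B3LYP-D3(BJ)/def2-SVP raises the barrier, counted from the separated molecules, by 4.9 kcal/mol, both in electronic energy in the gas phase. With that second functional and the basis set of the first case, set against B3LYP-D3(BJ)/def2-SVP, ωB97X-D/def2-TZVP//B3LYP-D3(BJ)/def2-SVP raises the barrier, counted from the separated molecules, by 12.4 kcal/mol, both in electronic energy in the gas phase. With the same second functional and a third basis set, set against B3LYP-D3(BJ)/def2-SVP, ωB97X-D/6-311+G(d,p)//B3LYP-D3(BJ)/def2-SVP raises the barrier, counted from the separated molecules, by 7.5 kcal/mol, both in electronic energy in the gas phase.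

Now the barriers themselves, in the same order of levels. The optimised saddle point starts the series with a barrier of 10.7 kcal/mol in electronic energy above the separated molecules at B3LYP-D3(BJ)/def2-SVP in the gas phase. The change of basis set alone leaves a barrier of 18.3 kcal/mol in electronic energy above the separated molecules at B3LYP-D3(BJ)/def2-TZVP//B3LYP-D3(BJ)/def2-SVP in the gas phase. The change of functional alone yields a barrier of 15.6 kcal/mol in electronic energy above the separated molecules at ωB97X-D/def2-SVP//B3LYP-D3(BJ)/def2-SVP in the gas phase. Next stands a barrier of 23.1 kcal/mol in electronic energy above the separated molecules at ωB97X-D/def2-TZVP//B3LYP-D3(BJ)/def2-SVP in the gas phase. The series ends with a barrier of 18.1 kcal/mol in electronic energy above the separated molecules at ωB97X-D/6-311+G(d,p)//B3LYP-D3(BJ)/def2-SVP in the gas phase.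

Now the reaction energies, again in that order. Closing the ring comes with a reaction energy of -66.8 kcal/mol in electronic energy between the separate, relaxed molecules of the two sides at B3LYP-D3(BJ)/def2-SVP in the gas phase. The second entry is a reaction energy of -47.8 kcal/mol in electronic energy between the separate, relaxed molecules of the two sides at B3LYP-D3(BJ)/def2-TZVP//B3LYP-D3(BJ)/def2-SVP in the gas phase. The third is a reaction energy of -70.9 kcal/mol in electronic energy between the separate, relaxed molecules of the two sides at ωB97X-D/def2-SVP//B3LYP-D3(BJ)/def2-SVP in the gas phase. The fourth is a reaction energy of -52.0 kcal/mol in electronic energy between the separate, relaxed molecules of the two sides at ωB97X-D/def2-TZVP//B3LYP-D3(BJ)/def2-SVP in the gas phase. The last entry is a reaction energy of -61.7 kcal/mol in electronic energy between the separate, relaxed molecules of the two sides at ωB97X-D/6-311+G(d,p)//B3LYP-D3(BJ)/def2-SVP in the gas phase.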